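Two bonds have to be made in `C/[CH:7]=[CH:4]/[CH:8]=[CH2:5].CC1(C)CC(C)(C)[C:2]1=[S:6]>>CC1(C)CC(C)(C)[C:2]12[C@H:7](C)[CH:4]=[CH:8][CH2:5][S:6]2`: C7-C2 and C5-S6. With them, C2-S6 drops to a single bond, C7-C4 drops to a single bond, C8-C5 drops to a single bond, and C4-C8 rises to a double bond. C7 carries the methyl group of the diene and C5 is its methylene end. C2 is a ring carbon of the thiocarbonyl compound, flanked by two carbons that each hold two methyl groups. The product holds a six-membered ring with one sulfur atom, and this ring shares one carbon with a four-membered ring. The step drawn here, read from left to right, is a hetero-Diels-Alder reaction of a diene with a thiocarbonyl compound.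

How high is the barrier of this step? From which starting point is it counted, and how far does its number move when the level of theory is exchanged on the same structures?

A number needs a convention: unless the sentence names something else, read every energy as electronic energy at ωB97M-V/def2-TZVP on geometries from B3LYP-D3(BJ)/def2-SVP in the gas phase and every barrier as measured from the separated molecules. For the step as a whole, the calculation arrives at a barrier of 23.4 kcal/mol above the separated molecules, in electronic energy at ωB97M-V/def2-TZVP//B3LYP-D3(BJ)/def2-SVP in the gas phase. The same saddle point also stands at a barrier of 24.0 kcal/mol above the complex of the two partners, in electronic energy at ωB97M-V/def2-TZVP//B3LYP-D3(BJ)/def2-SVP in the gas phase.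

How far apart do the two starting points lie at the level that supplied the geometries? Counted from the complex of the two partners the barrier in electronic energy at B3LYP-D3(BJ)/def2-SVP in the gas phase is 1.7 kcal/mol higher than counted from the separated molecules. One caution: in a basis of this size each partner borrows the other's basis functions once the two are close, which lowers the complex and the transition state by a few kcal/mol against the separated molecules (basis-set superposition).

The next question concerns the level of theory. The geometries stay in place, and only the method and basis set of the energy evaluation are exchanged. Level after level on the same structures (the saddle point and the minima on both sides, from B3LYP-D3(BJ)/def2-SVP), the barrier in electronic energy above the separated molecules in the gas phase reads 17.4 kcal/mol at B3LYP-D3(BJ)/def2-SVP, 17.7 kcal/mol at B3LYP-D3(BJ)/6-31G(d), 21.3 kcal/mol at M06-2X/6-311+G(d,p), 15.2 kcal/mol at PBE0-D3(BJ)/def2-SVP and 23.4 kcal/mol at ωB97M-V/def2-TZVP. Each shift is taken against the level that supplied the geometries, one exchange at a time. For a new basis set under the same functional, from B3LYP-D3(BJ)/def2-SVP to B3LYP-D3(BJ)/6-31G(d)//B3LYP-D3(BJ)/def2-SVP the barrier, counted from the separated molecules, moves by 0.3 kcal/mol: the two values count as about the same; both barriers are in electronic energy in the gas phase. For a new functional with a new basis set, from B3LYP-D3(BJ)/def2-SVP to M06-2X/6-311+G(d,p)//B3LYP-D3(BJ)/def2-SVP the barrier, counted from the separated molecules, rises by 3.9 kcal/mol; both barriers are in electronic energy in the gas phase. For a new functional on the same basis set, from B3LYP-D3(BJ)/def2-SVP to PBE0-D3(BJ)/def2-SVP//B3LYP-D3(BJ)/def2-SVP the barrier, counted from the separated molecules, falls by 2.2 kcal/mol; both barriers are in electronic energy in the gas phase.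

What remains is where the step leads. The step has a -15.4 kcal/mol reaction energy between the minima at the two ends of the path, in electronic energy at B3LYP-D3(BJ)/def2-SVP in the gas phase. The path shows a -20.4 kcal/mol reaction energy between the minima at the two ends of the path, in electronic energy at ωB97M-V/def2-TZVP//B3LYP-D3(BJ)/def2-SVP in the gas phase.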